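`C[N:6](C)[CH2:9][N:3]=[C:7](N)N`

Two methyl groups and the methylene carbon C9 sit on the amine nitrogen N6 in the step `C[N:6](C)[CH2:9][N:3]=[C:7](N)N>>C[N:6](C)[C:7](N)(N)[N:3]=[CH2:9]`. The steps classed with this one are steps that start from one molecule, taken from a public data set and computed anew; they share one pattern of bonds with it: a carbon-nitrogen bond forms, a carbon-nitrogen bond breaks, a carbon-nitrogen single bond becomes a double bond and a carbon-nitrogen double bond becomes a single bond. For the class it counts which bonds change and which of them share an atom, nothing else in the molecule; no member has more than 10 non-hydrogen atoms. The reactant `C[N:6](C)[CH2:9][N:3]=[C:7](N)N` is a guanidine: C7 bears two amino groups and a double bond to N3. N3 has C9 as its second neighbour and carries no hydrogen, and C9, with two hydrogens of its own, bridges N3 and N6. N6 bears no hydrogen, and neither structure shows a formal charge. The dimethylamino group changes its carbon, from C9 to the guanidine carbon C7. The bond N6-C7 forms and C9-N6 breaks. C7-N3 drops to a single bond, and C9-N3 rises to a double bond. At the saddle point the reacting atoms N6, C9, N3 and C7 form a ring of four atoms. The product `[CH2:9]=[N:3][C:7](N)(N)[N:6](C)C` has a methylene end, C9, double-bonded to N3, and C7 now bears four nitrogen atoms: its two amino groups, N6 with its methyl groups, and N3. The geometries come from B3LYP-D3(BJ)/def2-SVP; the barriers, electronic energies in the gas phase, count from the minimum at the reactant end of the path. 66.3 kcal/mol at B3LYP/def2-SVP, 63.6 kcal/mol at B3LYP-D3(BJ)/def2-SVP: this step's barrier moves by -2.7 kcal/mol between the two. That move has a median of -0.7 kcal/mol in its class (116 steps computed alike) and runs from -2.3 kcal/mol to 0.0 kcal/mol in eight of ten: this step lies under the lower end of that span. The class moves by -0.7 kcal/mol in the median, by less than its allowance; on a single step the median may help or not; what carries over to a next step computed alike is the barrier at B3LYP/def2-SVP plus the class's median, with an allowance of 1.6 kcal/mol, as an estimate of the barrier at B3LYP-D3(BJ)/def2-SVP: the sum lay that near in eight of ten or more of the steps counted. If nothing is added, this step's barrier at B3LYP/def2-SVP is 2.7 kcal/mol off the one at B3LYP-D3(BJ)/def2-SVP; the sum with the median, 65.6 kcal/mol, is 2.0 kcal/mol off, outside the allowance. The 116 steps counted include this step.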